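Exam question: which bonds have to be made and broken in `c1ccc([CH:3]=[N+:2]=[N-:8])cc1.[CH:5]#[CH:1]>>c1ccc([C@@H:3]2[N:2]=[N:8][CH:1]=[CH:5]2)cc1`, what is each molecule, and what stands at the reacting atoms?

The step drawn here, read from left to right, is a 1,3-dipolar cycloaddition of a diazo compound to an alkyne.

Answer: the bonds to be made are C3-C5 and N8-C1. C3-N2 drops to a single bond, and C5-C1, a triple bond on the left, is a double bond on the right. No pair of bonded atoms comes apart. The left side holds two molecules. The first, `[N-:8]=[N+:2]=[CH:3]c1ccccc1`, is phenyldiazomethane: C3 carries a phenyl group and one hydrogen and is doubly bonded to N2, which bears a formal positive charge; the terminal N8 bears a formal negative charge. The second, `[CH:5]#[CH:1]`, is ethyne, with one hydrogen on each of C5 and C1. The right side holds one molecule, `[CH:1]1=[CH:5][C@H:3](c2ccccc2)[N:2]=[N:8]1`, with a ring of five atoms running C3, N2, N8, C1, C5. It carries no formal charges, and its two nitrogens are joined by a double bond. C3 has four single bonds, to the phenyl group, a hydrogen, N2 and C5, and is drawn as a stereocentre of one configuration.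

By reaction energy is meant the difference between the separate, relaxed molecules of the two sides; both levels are run on one set of geometries, from B3LYP-D3(BJ)/def2-SVP; the comparison is of electronic energies in the gas phase.

This step's reaction energy is -48.2 kcal/mol at M06-2X/def2-TZVP and -53.3 kcal/mol at ωB97M-V/def2-TZVP; the shift is -5.1 kcal/mol.

Within the class, over 479 counted steps, the same change of level shifts the reaction energy by -5.3 kcal/mol in the median, by -6.2 kcal/mol to -4.4 kcal/mol in eight of ten; this step, one of those counted, lies inside that span.

Given a further step of the class, take 5.3 kcal/mol off the value at M06-2X/def2-TZVP, and the result estimates that step's reaction energy at ωB97M-V/def2-TZVP, usually to within 0.9 kcal/mol, as far as that span reaches from the median; it is the shift's spread that the margin measures: how near either level comes to the true value is another matter.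

For this step the rule yields -48.2 kcal/mol less 5.3 kcal/mol, that is -53.5 kcal/mol; the value computed at ωB97M-V/def2-TZVP is -53.3 kcal/mol, 0.2 kcal/mol away, inside the margin.

How often such an estimate holds was counted on some computed cases of the class; for further cases it may hold less often.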